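Bonds to break in `O=[C:9]1[CH2:1]/[C:8](=C/OC(F)(F)F)[O:3]1>>O=[C:9]=[CH2:1].FC(F)(F)OC=[C:8]=[O:3]`: C1-C8 and C9-O3, both in the ring of the reactant. As drawn, from left to right, this step is a [2+2] cycloreversion of a 4-alkylidene beta-lactone to two ketenes.

Reactant: `O=[C:9]1[CH2:1]/[C:8](=C/OC(F)(F)F)[O:3]1`. Going around the ring gives C9, C1, C8, O3 and back to C9, four members in all. C9 is the lactone carbonyl carbon: it carries an exocyclic oxygen by a double bond and has single bonds to C1 and O3. C1 is the ring methylene, with two hydrogens. O3 is the ring oxygen, singly bonded to C9 and C8 and carrying nothing else. C8 bears no hydrogen; its third partner is an exocyclic carbon joined by a double bond, and that carbon holds one hydrogen and the trifluoromethoxy group, attached through the group's oxygen. The trifluoromethoxy group therefore sits two atoms out from C8, on the alkylidene carbon, and none of its bonds is on the list of changes.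

The two bonds that go lie on opposite sides of the ring: C1-C8 breaks and C9-O3 breaks. The other two ring sides survive as connections. C1-C9 rises to a double bond, and O3-C8 rises to a double bond. No bond forms between atoms that start unbonded.

What is new on the product side: in `[CH2:1]=[C:9]=O`, C9 has double bonds to C1 and to its carbonyl oxygen, and C1 is a methylene end. In `[O:3]=[C:8]=COC(F)(F)F`, C8 has double bonds to O3 and to the carbon holding the trifluoromethoxy group.

Electronic energies in the gas phase, barriers from the reactant at its lowest located minimum; both levels on geometries from B3LYP-D3(BJ)/def2-SVP. This step's barrier is 46.6 kcal/mol at M06-2X/def2-TZVP and 46.8 kcal/mol at ωB97M-V/def2-TZVP: it moves by +0.2 kcal/mol. Eight of ten of the 55 steps of its class computed alike show a move between +0.1 kcal/mol and +1.0 kcal/mol, with a median of +0.5 kcal/mol: this step lies inside that span. Between M06-2X/def2-TZVP and ωB97M-V/def2-TZVP the class's median move is small, +0.5 kcal/mol: on a next step of this class computed alike it is the allowance that counts: 0.5 kcal/mol around the barrier at M06-2X/def2-TZVP with the median added, as in eight of ten or more of these steps. For this step too the sum came within the allowance: 47.1 kcal/mol, 0.3 kcal/mol from its barrier at ωB97M-V/def2-TZVP; with nothing added the two barriers lie 0.2 kcal/mol apart; this step is one of the 55 steps counted.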